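`C[C:9]#[CH:6].C1CCC([S:5][OH:1])C1>>C/[CH:9]=[CH:6]/[S@:5](C1CCCC1)=[O:1]`

`C[C:9]#[CH:6].Fc1c(F)c(F)c([S:5][OH:1])c(F)c1F>>C/[CH:9]=[CH:6]/[S@:5](c1c(F)c(F)c(F)c(F)c1F)=[O:1]`

The two reactions drawn here belong to one class: read from left to right, each is a syn addition of a sulfenic acid to an alkyne over five centres, giving the vinyl sulfoxide.

What stays the same in both reactions is the alkyne and the reacting part of the acid. The alkyne is propyne, a chain of three carbons in which the terminal carbon C6 bears one hydrogen and is triple-bonded to C9, and C9 carries the methyl group. The partner of propyne is a sulfenic acid in each case: sulfur S5 bears a hydroxyl group, made up of the oxygen O1 and the hydrogen H1. In both the cyclopentyl member and the pentafluorophenyl member, two bonds form, C9-H1 and C6-S5, and one breaks, O1-H1. C9-C6, a triple bond in propyne, is drawn as a double bond in the product, and the bond between sulfur and oxygen, drawn single in the acid, is drawn double there.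

The one group that is changed is the group on S5. In the cyclopentyl member it is a saturated ring of five carbons, joined to sulfur through one ring carbon. In the pentafluorophenyl member it is a benzene ring joined to sulfur through one ring carbon, with fluorine on each of the other five. This group stands directly on S5, an atom at which a new bond forms, and no bond within the group forms or breaks. Each product is a vinyl sulfoxide: C6 bears S5, C9 bears the methyl group and the former H1, and S5 bears O1 and the changed group. As drawn, the methyl group and S5 stand on opposite sides of the carbon-carbon double bond.

The zero of both barriers is the separated molecules; each structure is optimised at B3LYP-D3(BJ)/def2-SVP, and the harmonic frequencies are computed on it at the same level; at 1.0 kcal/mol or less a gap counts as too close to call; the level B3LYP-D3(BJ)/def2-SVP and the gas phase hold for every barrier here; for the free energies every molecule counts as an ideal gas at 1 atm and 298.15 K; from two separated molecules a barrier in free energy also counts the free motion that is lost when the two move as one at the saddle point, which the electronic energy leaves out.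

In electronic energy, the cyclopentyl member has a barrier of 11.1 kcal/mol and the pentafluorophenyl member one of 14.4 kcal/mol, a gap of 3.3 kcal/mol with the cyclopentyl member as the lower.

In free energy the barrier is 20.7 kcal/mol for the cyclopentyl member and 23.8 kcal/mol for the pentafluorophenyl member; the gap is 3.1 kcal/mol, and the lower barrier is the cyclopentyl member's.

With the change of the kind of energy the cyclopentyl member's barrier moves by +9.6 kcal/mol and the pentafluorophenyl member's by +9.4 kcal/mol; the gap, the pentafluorophenyl member's barrier less the cyclopentyl member's, goes from +3.3 kcal/mol to +3.1 kcal/mol: a move of 0.2 kcal/mol.

Over 212 counted pairs, made of 169 reactions of this class, the median size of a barrier's move is 10.8 kcal/mol, that of a gap's move 0.3 kcal/mol; 0.7 kcal/mol or less holds for eight of ten gaps; counted over the 99 pairs whose gap is called in electronic energy: the same order in free energy in 86, the other order in none, too close to call in 13; this pair is among those counted.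

If a further pair of this class is in question, what the gap is in electronic energy serves as the estimate in free energy, and 0.7 kcal/mol is what eight of ten keep within; a barrier by itself moves by 10.8 kcal/mol in the median, at least twice as far as a gap (0.3 kcal/mol); how true the harmonic treatment is lies outside these numbers.

Worked on this pair: a move of 0.2 kcal/mol, within the 0.7 kcal/mol that eight of ten keep; the order of the two holds, with the cyclopentyl member the lower in electronic energy as in free energy.

How often such an estimate holds was counted on some computed cases of the class; for further cases it may hold less often.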